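We begin at the reactant end of the path, with every bond as drawn. Two molecules stand on our board, `C#CC(C)(C)C1CC1` and `ClB(Cl)Cl`, and the step we want to follow, with labels on the reacting atoms, is `CC(C)(C1CC1)[C:5]#[CH:3].Cl[B:6](Cl)[Cl:9]>>CC(C)(C1CC1)/[C:5](=[CH:3]/[Cl:9])[B:6](Cl)Cl`.

Let us read the left side slowly. C5 and C3 are the two carbons of the triple bond. C3 is the terminal one and carries a hydrogen. C5 carries a carbon that bears two methyl groups and a cyclopropyl ring, and that whole group stays untouched in the drawing. B6 holds three chlorine atoms, and one of them has a label, Cl9. Now the right side. C5 is bonded to B6, and B6 has two chlorines left. C3 is bonded to Cl9 and keeps its hydrogen. C5-C3 is drawn double there. As drawn, from left to right, this step is a haloboration of an alkyne, boron and the halogen adding to one side over four centres.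

Counting on the drawing, two bonds form, C5-B6 and C3-Cl9, and one breaks, B6-Cl9. B6 stands in two of these three bonds, and so does Cl9. The bond that joins the two molecules on the right is C5-B6.

We want to walk this path with numbers in hand, and two conventions come along. Unless something else is named, an energy here is an electronic energy at B3LYP-D3(BJ)/def2-SVP in the gas phase and a barrier is counted from the complex of the two partners. Also, by bond order is meant the Wiberg bond order in the IAO basis.

Look at C5-B6, with C3-Cl9 and B6-Cl9 beside it: once 25% of the stretch of the path in which the bonds change lies behind, the electronic energy at B3LYP-D3(BJ)/def2-SVP in the gas phase has come to 16.8 kcal/mol above the complex of the two partners; C5-B6 measures 2.05 Å (bond order 0.33), C3-Cl9 measures 2.72 Å (0.02), B6-Cl9 measures 1.83 Å (1.00).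

Where does the transition state lie? The transition state comes at 49% of the stretch of the path in which the bonds change. Judged by how far the bond changes have come at the transition state, 42% on average (under 40% early, over 60% late), the transition state is central; the per cent of the stretch says where it lies on the way, which is another measure.

How high does that saddle point stand? The climb comes out as a barrier of 20.5 kcal/mol in electronic energy above the complex of the two partners at B3LYP-D3(BJ)/def2-SVP in the gas phase. Beside it stands a barrier of 23.1 kcal/mol in electronic energy above the complex of the two partners at ωB97M-V/def2-TZVP//B3LYP-D3(BJ)/def2-SVP in the gas phase.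

Do the three bonds change together or one after the other? Along the path C5-B6 changes before C3-Cl9, and along the path C5-B6 changes before B6-Cl9. Along the path C3-Cl9 and B6-Cl9 change together.

And how do the bonds stand against each other at the saddle point? C5-B6 is further along than C3-Cl9 at the transition state, and at the transition state, B6-Cl9 is less advanced than C5-B6.

How far along the stretch does each bond reach the middle of its change? C5-B6 has made half of its change by 36% of the stretch of the path in which the bonds change, C3-Cl9 has made half of its change by 59% of that stretch, and B6-Cl9 has made half of its change by 63% of that stretch. Along the path the bonds change in one stage.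

Cl9 is the atom that passes from B6 to C3 in the drawing, so we keep its two bonds in view. Now look at C3-Cl9 and B6-Cl9, with C5-B6 beside them: once 75% of the stretch of the path in which the bonds change lies behind, the electronic energy at B3LYP-D3(BJ)/def2-SVP in the gas phase has come to 9.4 kcal/mol above the complex of the two partners; C5-B6 measures 1.57 Å (bond order 0.90), C3-Cl9 measures 1.93 Å (0.85), B6-Cl9 measures 2.21 Å (0.42). The path goes on beyond the point at 75% of that stretch: the energy there is still 19.4 kcal/mol above the minimum at the product end of the path. The calculation gives a -10.0 kcal/mol reaction energy in electronic energy between the minima at the two ends of the path at B3LYP-D3(BJ)/def2-SVP in the gas phase.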